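What sits on the reacting atoms? The drawing answers that: `O=C1CC[N+:3](=[CH2:4])[N-:6]1.C[C:2]#[C:5]c1ccc(F)cc1>>C[C:2]1=[C:5](c2ccc(F)cc2)[CH2:4][N:3]2CCC(=O)[N:6]21`. C4 is a methylene end, doubly bonded to the positively charged N3. N3 stands in a five-membered ring and is bonded directly to N6, which carries the negative charge and is attached to the ring's carbonyl carbon. In the other molecule, C2 and C5 are joined by a triple bond; C2 bears a methyl group and C5 a fluorophenyl ring.

Which bonds have to change? C4-C5 is a new bond, and so is N6-C2. C4-N3 drops to a single bond, and C5-C2 drops to a double bond. As drawn, from left to right, this step is a 1,3-dipolar cycloaddition of an azomethine imine to an alkyne.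

A sceptic has to ask what any single barrier for this step is worth. How high is it, and what does each change of level do to that number? The saddle point and the minima on both sides were optimised at B3LYP-D3(BJ)/def2-SVP, and each further level is a single point on those structures. Here the level is B3LYP-D3(BJ)/def2-SVP in the gas phase, energies are told in electronic energy and a barrier is measured from the separated molecules, save where something else is named.

What part does the dispersion term play in the barrier? At B3LYP-D3(BJ)/def2-SVP, in electronic energy, the D3(BJ) dispersion term lowers the barrier, counted from the separated molecules, by 9.6 kcal/mol.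

What happens when the basis set stays and another functional takes over? One case is this: going from B3LYP-D3(BJ)/def2-SVP to PBE0-D3(BJ)/def2-SVP//B3LYP-D3(BJ)/def2-SVP, in electronic energy in the gas phase, lowers the barrier, counted from the separated molecules, by 1.3 kcal/mol. In a second case, going from B3LYP-D3(BJ)/def2-SVP to ωB97X-D/def2-SVP//B3LYP-D3(BJ)/def2-SVP, in electronic energy in the gas phase, raises the barrier, counted from the separated molecules, by 2.2 kcal/mol.

What about a larger basis set, with that second functional kept? Going from B3LYP-D3(BJ)/def2-SVP to ωB97X-D/def2-TZVP//B3LYP-D3(BJ)/def2-SVP, in electronic energy in the gas phase, raises the barrier, counted from the separated molecules, by 6.5 kcal/mol. One further functional on that basis set remains to be checked: going from B3LYP-D3(BJ)/def2-SVP to ωB97M-V/def2-TZVP//B3LYP-D3(BJ)/def2-SVP, in electronic energy in the gas phase, raises the barrier, counted from the separated molecules, by 4.3 kcal/mol.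

Those shifts are differences, and a reader also needs the barriers themselves. The starting point is a barrier of 6.5 kcal/mol above the separated molecules, in electronic energy at B3LYP-D3(BJ)/def2-SVP in the gas phase. The same saddle point then carries a barrier of 16.1 kcal/mol above the separated molecules, in electronic energy at B3LYP/def2-SVP//B3LYP-D3(BJ)/def2-SVP in the gas phase. Next stands a barrier of 5.2 kcal/mol above the separated molecules, in electronic energy at PBE0-D3(BJ)/def2-SVP//B3LYP-D3(BJ)/def2-SVP in the gas phase. Then comes a barrier of 8.7 kcal/mol above the separated molecules, in electronic energy at ωB97X-D/def2-SVP//B3LYP-D3(BJ)/def2-SVP in the gas phase. The calculation also has a barrier of 13.0 kcal/mol above the separated molecules, in electronic energy at ωB97X-D/def2-TZVP//B3LYP-D3(BJ)/def2-SVP in the gas phase. Last comes a barrier of 10.8 kcal/mol above the separated molecules, in electronic energy at ωB97M-V/def2-TZVP//B3LYP-D3(BJ)/def2-SVP in the gas phase.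

Now the reaction energies, level by level in the same sequence. The series opens with a -60.3 kcal/mol reaction energy between the separate, relaxed molecules of the two sides, in electronic energy at B3LYP-D3(BJ)/def2-SVP in the gas phase. It goes on with a -50.7 kcal/mol reaction energy between the separate, relaxed molecules of the two sides, in electronic energy at B3LYP/def2-SVP//B3LYP-D3(BJ)/def2-SVP in the gas phase. Next stands a -69.3 kcal/mol reaction energy between the separate, relaxed molecules of the two sides, in electronic energy at PBE0-D3(BJ)/def2-SVP//B3LYP-D3(BJ)/def2-SVP in the gas phase. Then comes a -66.8 kcal/mol reaction energy between the separate, relaxed molecules of the two sides, in electronic energy at ωB97X-D/def2-SVP//B3LYP-D3(BJ)/def2-SVP in the gas phase. The calculation also has a -57.4 kcal/mol reaction energy between the separate, relaxed molecules of the two sides, in electronic energy at ωB97X-D/def2-TZVP//B3LYP-D3(BJ)/def2-SVP in the gas phase. The series closes with a -58.1 kcal/mol reaction energy between the separate, relaxed molecules of the two sides, in electronic energy at ωB97M-V/def2-TZVP//B3LYP-D3(BJ)/def2-SVP in the gas phase.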